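`C[C:8](C)=[N:2][CH:6](C)[CH:9]=O`

Two methyl groups sit on C8, while a methyl group, a hydrogen and a formyl group sit on the neighbouring carbon across the nitrogen, C6, in the step drawn as `C[C:8](C)=[N:2][CH:6](C)[CH:9]=O>>C[C:8](C)(/[N:2]=[CH:6]/C)[CH:9]=O`. A class here gathers steps in which the same bonds change; in this step a carbon-carbon bond forms, a carbon-carbon bond breaks, a carbon-nitrogen single bond becomes a double bond and a carbon-nitrogen double bond becomes a single bond; its fellow members are steps that start from one molecule, from two public data sets, recomputed here. For the class it counts which bonds change and which of them share an atom, nothing else in the molecule; no member has more than 10 non-hydrogen atoms. The reactant holds an imine and an aldehyde in one open chain. C8 is the imine carbon, doubly bonded to N2. N2 carries no hydrogen and has a single bond to C6, a saturated carbon whose four neighbours are N2, C9, the methyl group and the hydrogen. C9 is the carbon of the formyl group, with one hydrogen and a double bond to oxygen, and C6 is its one carbon neighbour. Along the chain, N2 and C6 lie between C8 and C9, and the two end atoms share no bond in the reactant. In the step the formyl group changes its carbon partner: C6-C9 breaks and C8-C9 forms. C6-N2 rises to a double bond and C8-N2 drops to a single bond. At the saddle point C8, N2, C6 and C9 make up a ring of four atoms. The product, `C/[CH:6]=[N:2]/[C:8](C)(C)[CH:9]=O`, is an imine of a new kind: C6 now bears the double bond to N2, its methyl group and its hydrogen, and C8 now bears the formyl group, N2 and two methyl groups, with no multiple bond. In this class one molecule passes through the saddle point; its barriers here are measured from the minimum at the reactant end of the path, at B3LYP-D3(BJ)/def2-SVP, on that level's own geometries and harmonic frequencies, the gas ideal at 1 atm, 298.15 K. A Gibbs free energy of activation adds to the electronic barrier the changes in zero-point energy, thermal enthalpy and, times minus the temperature, entropy. This step's barrier goes from 67.1 kcal/mol in electronic energy to 66.0 kcal/mol in free energy: by -1.1 kcal/mol. 139 steps of the class are counted: their median correction is -2.2 kcal/mol, and four of five run from -4.0 kcal/mol to -0.6 kcal/mol; this step's correction lies inside that range. For a further step of the class: its electronic barrier less 2.2 kcal/mol, margin 1.8 kcal/mol: enough in at least four of five counted steps. Here: 67.1 kcal/mol less 2.2 kcal/mol leaves 64.9 kcal/mol, against 66.0 kcal/mol computed: 1.1 kcal/mol apart, inside the margin.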